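`FC(F)(F)[C:1]#[CH:4].C[S:7][OH:2]>>C[S@@:7](/[CH:4]=[CH:1]/C(F)(F)F)=[O:2]`

`Fc1ccc([C:1]#[CH:4])cc1.C[S:7][OH:2]>>C[S@:7](/[CH:4]=[CH:1]/c1ccc(F)cc1)=[O:2]`

One class holds both reactions shown: taken from left to right as drawn, either one is a syn addition of a sulfenic acid to an alkyne over five centres, giving the vinyl sulfoxide.

Both reactions share the same left-hand partner, the sulfenic acid, in which a methyl group stands on S7, S7 is bonded to O2, and O2 carries H2. Both also begin with a terminal alkyne: C4 is the end carbon with its own hydrogen, and C1 is the inner carbon. On the right-hand side of each stands one molecule, the vinyl sulfoxide. The bond changes are the same in both reactions. The right-hand side has two bonds that the left-hand side lacks: C1-H2 and C4-S7. O2-H2 is gone. C1-C4 is drawn triple on the left and double on the right, and the sulfur-oxygen bond is drawn single on the left and double on the right. The one group that changes is the substituent on C1. In the trifluoromethyl member it is a trifluoromethyl group; in the 4-fluorophenyl member it is a 4-fluorophenyl ring, bonded through a ring carbon, with its fluorine on the ring position opposite that carbon. On both sides of each reaction the group stands directly on C1, an atom whose bonds change, and next to C4. On the right-hand side it shares C1 with the former H2.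

The level B3LYP-D3(BJ)/def2-SVP and electronic energy are common to the four reaction energies; right-hand side less left-hand side, taken between the separate, relaxed molecules of the two sides: that is either member's reaction energy; two reaction energies within 1.0 kcal/mol of each other are too close to call; otherwise the more negative one is named as the lower; structures are not part of the comparison: reactants and products are the gas-phase ones in both media.

The trifluoromethyl member has a reaction energy of -32.3 kcal/mol in the gas phase, the 4-fluorophenyl member one of -26.3 kcal/mol; the trifluoromethyl member's reaction energy is the lower of the two, by 6.0 kcal/mol.

The reaction energies in a conductor-like polarizable continuum model of toluene are -32.5 kcal/mol (the trifluoromethyl member) and -26.3 kcal/mol (the 4-fluorophenyl member): a difference of 6.2 kcal/mol, and the trifluoromethyl member lies lower.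

Subtracting the trifluoromethyl member's reaction energy from the 4-fluorophenyl member's gives the energy of a formal exchange: the 4-fluorophenyl member's reaction forwards, the trifluoromethyl member's backwards.

From the gas phase to the conductor-like model of toluene, -0.2 kcal/mol is the shift of the trifluoromethyl member's reaction energy and 0.0 kcal/mol that of the 4-fluorophenyl member's; with its sign, the difference is +6.0 kcal/mol before and +6.2 kcal/mol after the change, 0.2 kcal/mol apart.

For this class the count runs over 217 pairs, which draw on 172 reactions: signs aside, the median is 0.5 kcal/mol for a reaction energy's shift and 0.3 kcal/mol for a difference's change, and 0.5 kcal/mol bounds the change in eight pairs out of ten; 144 pairs can be ranked in the gas phase, and in the conductor-like model of toluene the ranking is unchanged in 137, reversed in none and lost, as too close, in 7; that count includes this pair.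

For one more pair from the class, carry the difference in the gas phase over unchanged; eight times out of ten the difference in the conductor-like model of toluene lies within 0.5 kcal/mol of that; of the 144 ranked pairs the ranking survives in 137; for a single reaction energy the median shift is 0.5 kcal/mol, above the difference's 0.3 kcal/mol yet under two times that; the accuracy of the continuum model is not what these counts test.

This pair: a change of 0.2 kcal/mol in the difference, within the 0.5 kcal/mol that covers eight pairs in ten; the ranking is the same both times: the trifluoromethyl member lies lower in the gas phase and in the conductor-like model of toluene.

How often such an estimate holds was counted on some computed cases of the class; for further cases it may hold less often.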